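`[H]/N=[CH:9]\[C@H:7](C)C/[C:6](N)=[N:3]/N`

Start with the groups you can read off the drawing: C9 is the carbon of an imine whose nitrogen bears a hydrogen, C7 carries a methyl group and a hydrogen, C6 carries an amino group, and N3 has an amino group of its own, as you see in `[H]/N=[CH:9]\[C@H:7](C)C/[C:6](N)=[N:3]/N>>[H]/N=[CH:9]\[N:3](N)[C@:6]1(N)C[C@H:7]1C`. What changes in this step is this: a carbon-carbon bond forms, a carbon-nitrogen bond forms, a carbon-carbon bond breaks and a carbon-nitrogen double bond becomes a single bond; the class of this step holds steps that start from one molecule, taken from a public data set and computed anew, that share one pattern of such changes with it. In the steps of one class the same bonds change and the same ones share an atom; the members have at most 10 non-hydrogen atoms.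

What is the reactant? It is one open chain: the imine carbon C9 stands on C7, a methylene group links C7 to C6, and C6 is double-bonded to N3. Which bonds change? C7-C9 breaks, C9-N3 forms, C7-C6 forms, and C6-N3 drops to a single bond. The ring of the reacting atoms at the saddle point has four atoms: C6, C7, C9 and N3. And what is new in the product? You get a three-membered carbon ring of C6, C7 and the methylene carbon, with the amino group and N3 on C6, and the methyl group on C7. N3 now bears the imine carbon C9 beside its amino group. The drawing marks C7 as a stereocentre in the reactant, and in the product it marks C6 as one as well.

Gas phase, electronic energies, barriers from the minimum at the reactant end of the path; the geometries come from B3LYP-D3(BJ)/def2-SVP. This step's barrier reads 74.5 kcal/mol at B3LYP/def2-SVP and 72.7 kcal/mol at B3LYP-D3(BJ)/def2-SVP, a move by -1.8 kcal/mol. Of its class 101 steps are computed alike: for them that move has a median of -0.6 kcal/mol, and eight of ten lie between -1.7 kcal/mol and 0.0 kcal/mol: this step lies under the lower end of that span. Here the allowance outweighs the class's median move, -0.6 kcal/mol; for a next step computed alike expect the barrier at B3LYP-D3(BJ)/def2-SVP within 1.1 kcal/mol of its barrier at B3LYP/def2-SVP plus the class's median: in the class itself that held for eight of ten or more of the steps. With nothing added this step's barrier at B3LYP/def2-SVP lies 1.8 kcal/mol from the one at B3LYP-D3(BJ)/def2-SVP; the class's median brings it to 73.9 kcal/mol, which is 1.2 kcal/mol off: outside the allowance. This step belongs to the 101 steps counted.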